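`C[N:7]=[N+:3]=[N-:8].COC(OC)/[CH:1]=[CH:9]/C`

Notes to self, straight from the drawing. The azide has a methyl group on N7, N3 in the middle with the formal positive charge, and N8 at the open end with the formal negative charge. N8 carries no substituent. On the alkene, C9 carries a methyl group and C1 carries a carbon bearing two methoxy groups, and each of the two alkene carbons keeps one hydrogen. The double bond is drawn trans. The whole step as drawn:

`C[N:7]=[N+:3]=[N-:8].COC(OC)/[CH:1]=[CH:9]/C>>COC(OC)[C@H:1]1[N:8]=[N:3][N:7](C)[C@@H:9]1C`

The step drawn here, read from left to right, is a 1,3-dipolar cycloaddition of an azide to an alkene.

Reading the right-hand side: N7 ends up bonded to C9, the carbon with the methyl group, and N8 ends up bonded to C1, the carbon with the methoxy-bearing substituent. Two bonds form, N7-C9 and N8-C1, and C1, N8, N3, N7 and C9 make up a ring of five atoms in the product. N3 gets no new partner: it stays between N7 and N8. N7-N3 drops to a single bond, and C9-C1 drops to a single bond. The methyl group of the azide now stands on a ring nitrogen next to C9, and C9 keeps its own methyl group. C1 and C9 are stereocentres in the drawn product, and the formal charges of the azide are gone.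

Things to chase along the path: the distances between the atoms that get joined, the place of the transition state, its height, and the energy of the whole step.

The setting, unless another is named: electronic energy, B3LYP-D3(BJ)/def2-SVP, the gas phase, with a barrier measured from the complex of the two partners. Bond orders are Wiberg bond orders in the IAO basis.

How far apart do N7 and C9 stand, and N8 and C1, near the start of the stretch in which the bonds change? 3% into the stretch of the path in which the bonds change, the electronic energy at B3LYP-D3(BJ)/def2-SVP in the gas phase stands at 13.2 kcal/mol above the complex of the two partners; N7-C9 is 2.54 Å long (bond order 0.06), N8-C1 is 2.60 Å long (0.05).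

Where does the transition state lie? The transition state comes at 43% of the stretch of the path in which the bonds change.

How high is it? The climb comes out as a barrier of 22.1 kcal/mol at B3LYP-D3(BJ)/def2-SVP in the gas phase, in electronic energy, above the complex of the two partners. Right beside it stands a barrier of 25.5 kcal/mol at ωB97M-V/def2-TZVP//B3LYP-D3(BJ)/def2-SVP in the gas phase, in electronic energy, above the complex of the two partners.

How far have N7-C9 and N8-C1 moved in bond order at that saddle point? The two forming bonds have made 34% of their change in bond order at the transition state, on average: by that measure (under 40% early, over 60% late) it is early; where it lies on the way, in per cent of the stretch, is another measure. Along the path the bonds change in one stage.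

What lengths and bond orders do N7-C9 and N8-C1 have at the midpoint of the stretch? 50% into the stretch of the path in which the bonds change, the electronic energy at B3LYP-D3(BJ)/def2-SVP in the gas phase stands at 21.6 kcal/mol above the complex of the two partners; N7-C9 is 2.10 Å long (bond order 0.39), N8-C1 is 2.10 Å long (0.43).

The point at 50% of that stretch is not the path's end: its energy stands 42.6 kcal/mol above the minimum at the product end of the path. The calculation finds a reaction energy of -21.0 kcal/mol at B3LYP-D3(BJ)/def2-SVP in the gas phase, in electronic energy, between the minima at the two ends of the path.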